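The bonds to make and break, in `C/C(=C\N)C[C:1](O)=[O:7].[H][H]>>C/C(=C\N)C[CH:1](O)[OH:7]`: C1-Ha and O7-Hb form, Hb-Ha breaks. A carbon-hydrogen bond forms, a hydrogen-oxygen bond forms, a hydrogen-hydrogen bond breaks and a carbon-oxygen double bond becomes a single bond: this step and the other members of its class, steps that start from two molecules, taken from a public data set and computed anew, share this pattern of bonds. Of a structure only the changing bonds, and which of them have an atom in common, decide on membership; 9 non-hydrogen atoms is the largest member's size. One molecule is a carboxylic acid, and its carboxyl carbon is C1. As drawn, C1 has three neighbours: a hydroxyl group, the doubly bonded oxygen O7 and a methylene group. That methylene group joins C1 to an alkene carbon with a methyl group on it, and the other alkene carbon carries an amino group. O7 has C1 as its one neighbour. The other molecule is dihydrogen, in which Hb and Ha are bonded to each other and to nothing else. Ha is the hydrogen for the carbon C1, Hb the one for the oxygen O7. The two acid atoms are themselves bonded, and C1-O7 drops to a single bond in the same step. At the saddle point the reacting atoms C1, O7, Hb and Ha form a ring of four atoms. The product bears Ha on C1 and a new hydroxyl group at O7, which holds Hb; C1 now has four neighbours, two of them hydroxyl groups. B3LYP-D3(BJ)/def2-SVP, gas phase, for energies, geometries and harmonic frequencies alike; in this class two molecules meet at the saddle point, and both barriers count from the separated molecules. Vibrations keep half a quantum each even at absolute zero: the zero-point energy; its change on the way to the saddle point goes into the barrier. This step has an electronic barrier of 67.2 kcal/mol; with zero-point energy it stands at 69.1 kcal/mol: a correction of +1.9 kcal/mol. +1.8 kcal/mol is the median correction over 44 of the class's steps, and +1.1 kcal/mol to +3.0 kcal/mol holds four in five of them; the step told here lies inside that range. With 1.8 kcal/mol added, the electronic barrier met the barrier with zero-point energy within 1.2 kcal/mol in at least four of five counted steps; the same serves for a further step of the class. On this step the rule predicts 69.0 kcal/mol, the calculation finds 69.1 kcal/mol, 0.1 kcal/mol away, inside the margin.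

How often such an estimate holds was counted on some computed cases of the class; for further cases it may hold less often.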